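Which bonds have to be made in `F/[CH:4]=[CH:7]/[CH:2]=[CH2:1].c1cc(C[CH:8]=[O:9])co1>>F[C@H:4]1[CH:7]=[CH:2][CH2:1][C@@H:8](Cc2ccoc2)[O:9]1`? Two: C1-C8 and C4-O9. C1 is the methylene end of the diene `[CH2:1]=[CH:2]/[CH:7]=[CH:4]/F` and C4 is the end that carries the fluorine; C8 and O9 are the carbon and the oxygen of the carbonyl group of `[O:9]=[CH:8]Cc1ccoc1`. What has to change among the bonds already there? C8-O9 drops to a single bond, and C1-C2 and C7-C4 each drop to a single bond, while C2-C7 rises to a double bond. The five-membered ring on the side chain of C8 keeps all its bonds as drawn. The new ring of the product `F[C@H:4]1[CH:7]=[CH:2][CH2:1][C@@H:8](Cc2ccoc2)[O:9]1` has six members, with O9 in it and with C4 bearing both the fluorine and that oxygen.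

The step drawn here, read from left to right, is a hetero-Diels-Alder reaction of a diene with a heterodienophile.

What has to be known about any number for this step? First, the structures it stands on. The saddle point and the minima on both sides were optimised at B3LYP-D3(BJ)/def2-SVP, and every other level here is a single point on those geometries. At the saddle point the reacting atoms form a ring of six atoms, and the shape is endo. How high is the barrier at the geometry's own level, and what does each of the other levels do to that number? Unless the sentence names something else, read every energy as electronic energy at B3LYP-D3(BJ)/def2-SVP in the gas phase and every barrier as measured from the separated molecules.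

Take the shifts one level at a time. Going from B3LYP-D3(BJ)/def2-SVP to B3LYP/6-31G(d)//B3LYP-D3(BJ)/def2-SVP, in electronic energy in the gas phase, raises the barrier, counted from the separated molecules, by 9.4 kcal/mol. Then, for the second single point, going from B3LYP-D3(BJ)/def2-SVP to PBE0-D3(BJ)/def2-TZVP//B3LYP-D3(BJ)/def2-SVP, in electronic energy in the gas phase, raises the barrier, counted from the separated molecules, by 1.2 kcal/mol. The remaining single point completes the set: going from B3LYP-D3(BJ)/def2-SVP to ωB97X-D/def2-SVP//B3LYP-D3(BJ)/def2-SVP, in electronic energy in the gas phase, raises the barrier, counted from the separated molecules, by 2.9 kcal/mol.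

A shift says nothing of where the barrier stands, so what are the values themselves? The calculation gives a barrier of 15.6 kcal/mol at B3LYP-D3(BJ)/def2-SVP in the gas phase, in electronic energy, above the separated molecules. The first single point carries a barrier of 25.0 kcal/mol at B3LYP/6-31G(d)//B3LYP-D3(BJ)/def2-SVP in the gas phase, in electronic energy, above the separated molecules. The second carries a barrier of 16.8 kcal/mol at PBE0-D3(BJ)/def2-TZVP//B3LYP-D3(BJ)/def2-SVP in the gas phase, in electronic energy, above the separated molecules. The third carries a barrier of 18.5 kcal/mol at ωB97X-D/def2-SVP//B3LYP-D3(BJ)/def2-SVP in the gas phase, in electronic energy, above the separated molecules.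

One question is left: what separates the two ends of the step, the starting molecules and the ring? The step has a reaction energy of -34.8 kcal/mol at B3LYP-D3(BJ)/def2-SVP in the gas phase, in electronic energy, between the separate, relaxed molecules of the two sides. Next comes a reaction energy of -28.4 kcal/mol at B3LYP/6-31G(d)//B3LYP-D3(BJ)/def2-SVP in the gas phase, in electronic energy, between the separate, relaxed molecules of the two sides. Then comes a reaction energy of -36.7 kcal/mol at PBE0-D3(BJ)/def2-TZVP//B3LYP-D3(BJ)/def2-SVP in the gas phase, in electronic energy, between the separate, relaxed molecules of the two sides. The set closes with a reaction energy of -40.2 kcal/mol at ωB97X-D/def2-SVP//B3LYP-D3(BJ)/def2-SVP in the gas phase, in electronic energy, between the separate, relaxed molecules of the two sides.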